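What the drawing shows: the dipole partner is `COC(=O)[N-:3]/[N+:5](C)=[N:2]/C`, a chain of three nitrogens. N3 at one end carries the ester group and the formal minus charge. N5 in the middle carries a methyl and the formal plus charge. N2 at the other end carries a methyl and is double-bonded to N5. The other partner is the alkyne `N#CC[C:9]#[CH:1]`. C1 is the terminal carbon with its hydrogen, and C9 is the internal carbon, which bears a methylene leading to the cyano group.

N3 and N2 are the ends that take up new bonds, and each can go to either alkyne carbon. That is the fork. Path 2 is drawn as `COC(=O)[N-:3]/[N+:5](C)=[N:2]/C.N#CC[C:9]#[CH:1]>>COC(=O)[N:3]1[N:5](C)[N:2](C)[C:9](CC#N)=[CH:1]1`: N2-C9 forms and N3-C1 forms. Path 1 crosses the pairing: N2-C1 forms and N3-C9 forms, and the product is `COC(=O)[N:3]1[C:9](CC#N)=[CH:1][N:2](C)[N:5]1C`. Either product is a five-membered ring holding three nitrogens and two carbons. As drawn, N2-N5 drops to a single bond on either path, and the triple bond between C1 and C9 becomes a ring double bond.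

The forecaster reasoned that the ester on N3 would pull the negative charge out onto the carbonyl oxygen, leaving N3 a weaker nucleophilic end. It reasoned that N2 with its methyl would keep more density in the occupied orbital of the dipole. The forecaster judged that the cyanomethyl arm would be only weakly withdrawing. The forecaster thought that the bare terminal C1 would carry the larger coefficient in the accepting orbital and be the more exposed site. Pairing N2 with C1 should be the better electronic match; that pairing would mean path 1. Path 1 would also set the ester-bearing N3 beside C9 and its cyanomethyl arm, while path 2 would keep the ester beside the hydrogen on C1. The forecaster judged that this cost would stay below what the orbital matching would gain. The forecaster expected that path 1 would have the lower barrier.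

Unless something else is named, an energy here is an electronic energy at ωB97M-V/def2-TZVP on geometries from B3LYP-D3(BJ)/def2-SVP in the gas phase and a barrier is counted from the separated molecules. The blind forecast that path 1 would have the lower barrier does not hold: the barrier in electronic energy above the separated molecules at ωB97M-V/def2-TZVP//B3LYP-D3(BJ)/def2-SVP in the gas phase on path 2, 11.0 kcal/mol, and that on path 1, 11.8 kcal/mol, are about the same.

Next, the saddle points, and how far the bonds have come at each. The bond orders are of Wiberg's kind, in the IAO basis, at B3LYP-D3(BJ)/def2-SVP.

Start with path 2, where the ester end N3 meets the terminal C1 and the methyl end N2 meets C9. N2-C9 at the transition state of path 2, 2.26 Å, is longer than N3-C1, 2.04 Å. N2-C9 has covered 27% of the way to its product bond order at the transition state of path 2, and N3-C1 has covered 35% of the way to its product bond order.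

Then path 1, with N2 on the terminal C1 and N3 on C9 next to the cyanomethyl arm. N3-C9 at the transition state of path 1, 2.17 Å, is longer than N2-C1, 2.11 Å. N2-C1 has covered 32% of the way to its product bond order at the transition state of path 1, and N3-C9 has covered 30% of the way to its product bond order. For the pair on this path, at the transition state of path 1, N2-C1 and N3-C9 are about equally far along.

Back to the two barriers, set against each other: the barrier in electronic energy above the separated molecules at ωB97M-V/def2-TZVP//B3LYP-D3(BJ)/def2-SVP in the gas phase of path 1 and that of path 2 lie 0.8 kcal/mol apart, which counts as about the same. Path 2 and path 1 lie too close to name a winner. As for where the saddle points sit between the two ends of the reaction, the transition state is early in both paths.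

The two ring products differ in where the cyanomethyl arm sits: on the ring carbon bonded to N2 from path 2, on the ring carbon bonded to N3 from path 1. The reaction energy in electronic energy between the separate, relaxed molecules of the two sides at ωB97M-V/def2-TZVP//B3LYP-D3(BJ)/def2-SVP in the gas phase on path 1, -67.7 kcal/mol, is lower than that on path 2, -66.4 kcal/mol.

One last pair of barriers: the barrier in electronic energy above the separated molecules at B3LYP-D3(BJ)/def2-SVP in the gas phase on path 2, 4.0 kcal/mol, and that on path 1, 4.7 kcal/mol, are about the same.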